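On seeing `C[C:2]1=[CH:7]C[CH:8]=[CH:1]1.CCC[CH:4]=[O:5]>>CCC[C@@H:4]1[C@H:7]2C[C@H:8]([CH:1]=[C:2]2C)[O:5]1`, the forecaster reasoned that an aldehyde with no electron-withdrawing activator would be a poor partner for an electron-rich diene. As drawn, from left to right, this step is a hetero-Diels-Alder reaction of a diene with a heterodienophile. Partner A is `C[C:2]1=[CH:7]C[CH:8]=[CH:1]1`, which bears C1, C2, C7 and C8, and partner B is `CCC[CH:4]=[O:5]`, which bears C4 and O5.

Which atoms have to change their bonds? Partner A is a five-membered ring in which C7 and C8 are the diene ends, with a methylene carbon between them and with C2 and C1 as the inner pair. A methyl group stands on C2. Partner B carries its propyl chain on C4, the carbon of the carbonyl group. In the drawn product C7-C4 and C8-O5 are new bonds, so two bonds form and a bridged ring system closes with O5 in it. C2-C1 rises to a double bond. C7-C2, C1-C8 and C4-O5 each drop to a single bond.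

How high should the climb be? In the forecaster's view the poor match of the partners should weigh heavily on the barrier. The forecaster reasoned that the locked five-membered ring would need no conformational payment and that it would be nucleophilic enough to help. The forecaster expected the methyl group on C2 and the propyl chain on C4 to do little for the polarity matching. The forecaster inferred a figure for the barrier from these points.

How should the two new bonds differ? The forecaster reasoned that C4 would be the electrophilic end and that C7 would be the nucleophilic one. The forecaster expected C7-C4 to be the further along for that reason. C8-O5 was thought to lag and to stay considerably longer, since oxygen should bond late in an addition of this kind. The forecaster expected the propyl branch to push the carbon-oxygen separation a little further out.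

And what should the transition state look like as a whole? The forecaster pictured a geometry that would lie near neither the reactants nor the product, and it concluded that the transition state would be central.

What does the whole step deliver in energy? Energies are given in electronic energy at PBE0-D3(BJ)/def2-SVP//B3LYP-D3(BJ)/def2-SVP in the gas phase and a barrier is counted from the separated molecules, unless something else is named. For the change from the two molecules to the product, the calculation has a -18.0 kcal/mol reaction energy between the separate, relaxed molecules of the two sides, in electronic energy at PBE0-D3(BJ)/def2-SVP//B3LYP-D3(BJ)/def2-SVP in the gas phase.

What does it cost to bend the partners into their saddle-point shapes, and what comes back once they interact? The 22.6 kcal/mol of electronic energy to distort partner A, the 17.5 kcal/mol of electronic energy to distort partner B and the electronic interaction energy of -22.9 kcal/mol between them add up to the barrier of 17.2 kcal/mol in electronic energy above the separated molecules at B3LYP-D3(BJ)/def2-SVP in the gas phase.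

Which frontier orbitals face each other across the pair? Partner A brings the HOMO of partner A at -5.9 eV at B3LYP-D3(BJ)/def2-SVP and the LUMO of partner A at -0.4 eV at B3LYP-D3(BJ)/def2-SVP. Partner B brings the HOMO of partner B at -6.9 eV at B3LYP-D3(BJ)/def2-SVP and the LUMO of partner B at -0.7 eV at B3LYP-D3(BJ)/def2-SVP. The gap from the HOMO of partner B to the LUMO of partner A at B3LYP-D3(BJ)/def2-SVP, 6.5 eV, is larger than the gap from the HOMO of partner A to the LUMO of partner B at B3LYP-D3(BJ)/def2-SVP, 5.1 eV.

And how high is the saddle point itself? One set of structures, the saddle point and the minima on both sides as optimised at B3LYP-D3(BJ)/def2-SVP, gives a barrier in electronic energy above the separated molecules in the gas phase of 17.2 kcal/mol at B3LYP-D3(BJ)/def2-SVP, 15.9 kcal/mol at B3LYP-D3(BJ)/6-31G(d), 16.5 kcal/mol at PBE0-D3(BJ)/def2-TZVP, 22.2 kcal/mol at ωB97X-D/def2-TZVP and 14.4 kcal/mol at PBE0-D3(BJ)/def2-SVP. The blind forecast of 22.0 kcal/mol for the barrier in electronic energy above the separated molecules at PBE0-D3(BJ)/def2-SVP//B3LYP-D3(BJ)/def2-SVP in the gas phase lies 7.6 kcal/mol over the calculated value.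

Now the geometry of the saddle point, beginning with the carbon-carbon bond. The optimised structure has C7-C4 measuring 1.96 Å at the transition state, and the path closes with C7-C4 measuring 1.56 Å at the product end of the path. The blind forecast of 2.05 Å for C7-C4 at the transition state is 0.09 Å longer than the calculated value and counts as a hit.

Turning to the carbon-oxygen bond, the calculation has C8-O5 measuring 2.09 Å, and the path closes with C8-O5 measuring 1.46 Å at the product end of the path. As to this separation, the blind forecast of 2.35 Å for C8-O5 at the transition state is 0.26 Å longer than the calculated value.

How far have the bonds come at that point? The charges are IAO charges and the bond orders are of Wiberg's kind, in the IAO basis, at B3LYP-D3(BJ)/def2-SVP. C7-C4 has covered 54% of the way to its product bond order at the transition state, with a C7-C4 bond order of 0.52. C8-O5 has covered 35% of the way to its product bond order, with a C8-O5 bond order of 0.32. C7-C4 is further along than C8-O5 at the transition state. Inside the ring of partner A the saddle point shows a C2-C1 bond order of 1.41 at the transition state, a C7-C2 bond order of 1.30 and a C1-C8 bond order of 1.44. The carbonyl group of partner B shows a C4-O5 bond order of 1.40. The two forming bonds have made 44% of their change in bond order on average. The path runs in one stage. The blind forecast that the transition state would be central holds: the transition state is central.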